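The forecaster thought of a ring on seeing the structures. Here they are: `Fc1ccccc1[S@@:3](=[O:8])[S:7][CH:9]1CCCC1>>Fc1ccccc1[S:3][OH:8].C1CC[C:9](=[S:7])C1`. As drawn, from left to right, this step is a syn elimination of a thiosulfinate over five centres, giving a thiocarbonyl compound and a sulfenic acid.

I read the drawing before anything else. S3 carries the fluorophenyl ring, O8 and S7. S7 is joined to C9 of the cyclopentane ring. C9 carries H9. Now the changes. H9-C9 breaks. H9-O8 forms. S7-S3 breaks. C9-S7 rises to a double bond. S3-O8 drops to a single bond. The reacting atoms S3, O8, H9, C9 and S7 make a ring of five atoms at the transition state. That much I can commit to from the page.

Next, the forecaster's route to a barrier. The forecaster reasoned that O8 would reach over to H9. The forecaster argued that making and breaking would be coupled through the ring. The forecaster expected the sulfur-sulfur bond to be weaker than a carbon-sulfur bond, and that should pull the barrier below that of an ordinary sulfoxide elimination. The thione should be a less comfortable pi system than an alkene, and the secondary hydrogens should also push the other way. The forecaster judged the effect of the fluorophenyl group to be modest. The forecaster concluded that the barrier would lie somewhat below that of a dialkyl sulfoxide elimination.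

Then the geometry. The hydrogen should sit roughly midway in its transfer, slightly closer to its origin. The sulfur-sulfur bond should be stretched a long way from its starting length. The step should be uphill in enthalpy, and the hydrogen transfer should be only partly advanced at the saddle point. The forecaster concluded that the transition state would be central.

I leave the forecast there and open the calculation. Energy comes now. The level is ωB97M-V/def2-TZVP//B3LYP-D3(BJ)/def2-SVP in the gas phase, the energies are given in enthalpy and a barrier is counted from the reactant at its lowest located minimum, unless something else is named. The calculation gives a barrier that comes to 24.2 kcal/mol above the reactant at its lowest located minimum, in enthalpy at ωB97M-V/def2-TZVP//B3LYP-D3(BJ)/def2-SVP in the gas phase. The blind forecast of 30.0 kcal/mol for the barrier in enthalpy above the reactant at its lowest located minimum at ωB97M-V/def2-TZVP//B3LYP-D3(BJ)/def2-SVP in the gas phase turned out 5.8 kcal/mol too high. For the far end of the step, I take a reaction energy of 11.8 kcal/mol between the separate, relaxed molecules of the two sides, in enthalpy at ωB97M-V/def2-TZVP//B3LYP-D3(BJ)/def2-SVP in the gas phase.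

Is the saddle point a real one? The optimised structure has a single imaginary frequency of 1223i cm-1. I want to know what moves in that mode. H9-O8 makes up 49% of the stretching of the three forming and breaking bonds in the imaginary mode. H9-C9 makes up 51% of the stretching of the three forming and breaking bonds in the imaginary mode. S7-S3 makes up 0% of the stretching of the three forming and breaking bonds in the imaginary mode. The path runs in one stage.

Now the carbon side of the hydrogen. The reactant has H9-C9 at 1.10 Å at the reactant end of the path. The saddle point has H9-C9 at 1.34 Å at the transition state. The forecast of 1.38 Å for H9-C9 turned out 0.04 Å too long, which counts as a hit.

I move on to the sulfur pair. The reactant has S7-S3 at 2.21 Å at the reactant end of the path. The computed saddle point has S7-S3 at 2.62 Å at the transition state. The forecast of 2.75 Å for S7-S3 turned out 0.13 Å too long, which counts as a hit.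

The oxygen side remains. I find H9-O8 at 1.25 Å, and next comes H9-O8 at 0.99 Å at the product end of the path. At the saddle point H9 is closer to O8 than to C9, so by length the guess that it would sit slightly closer to its origin does not hold.

Lengths are settled, so I go to the electrons. Bond orders are Wiberg bond orders in the IAO basis and charges are IAO charges, at B3LYP-D3(BJ)/def2-SVP. The saddle point carries a bond order of 0.43 for H9-O8 at the transition state, a bond order of 0.44 for H9-C9 and a bond order of 0.37 for S7-S3. The bond order of S7-S3 at the transition state, 0.37, is smaller than that of H9-C9, 0.44. The two remaining bonds of the ring show a bond order of 1.36 for C9-S7 at the transition state and a bond order of 1.10 for S3-O8.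

Charges, atom by atom. H9 carries a charge of 0.14 e on H9 at the reactant end of the path and a charge of 0.24 e on H9 at the transition state. O8 carries a charge of -0.81 e on O8 at the reactant end of the path and a charge of -0.65 e on O8 at the transition state. S3 carries a charge of 0.98 e on S3 at the reactant end of the path and a charge of 0.71 e on S3 at the transition state.

Last question: how far along is each bond? H9-O8 has made 54% of its change in bond order. H9-C9 has made 51% of its change in bond order. S7-S3 has made 52% of its change in bond order. The three forming and breaking bonds have made 52% of their change in bond order on average. I also note a synchronicity of 0.99 at the transition state. H9-O8, H9-C9 and S7-S3 are about equally far along at the transition state. The blind forecast that the transition state would be central holds: the transition state is central.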